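`COC(=O)[C:4](S(C)(=O)=O)=[N+:2]=[N-:7].N#CC[C:5]#[CH:3]`

What is the barrier of this step, and how does its value depend on the kind of energy in which the one saddle point is quoted?

The diazo carbon C4 carries an ester group and a methylsulfonyl group, and it is bonded to N2, which in turn is bonded to the terminal nitrogen N7. In the alkyne, C5 carries a cyanomethyl group and C3 carries only a hydrogen. The reaction as drawn is `COC(=O)[C:4](S(C)(=O)=O)=[N+:2]=[N-:7].N#CC[C:5]#[CH:3]>>COC(=O)[C@@:4]1(S(C)(=O)=O)[N:2]=[N:7][CH:3]=[C:5]1CC#N`.

The step drawn here, read from left to right, is a 1,3-dipolar cycloaddition of a diazo compound to an alkyne.

The new bonds are C4-C5 and N7-C3, and the product holds a ring of five atoms: C4, N2, N7, C3 and C5.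

The forecaster reasoned that the ester and the methylsulfonyl group on C4 would make the dipole poor in electrons. The forecaster judged that the empty orbital of the dipole and the filled orbital of the alkyne would do the main work. The cyanomethyl group should neither strongly activate nor deactivate the triple bond. The sulfonyl group would have to rotate out of the way of the forming C4-C5 bond, and that should raise the barrier somewhat. A triple bond should also need to bend further than a double bond to reach the bonding geometry. The forecaster expected the step to release much energy because two pi bonds become two sigma bonds. The quaternary carbon C4 should give a part of that back.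

For all that comes next, energies are given in electronic energy at ωB97M-V/def2-TZVP//B3LYP-D3(BJ)/def2-SVP in the gas phase, unless something else is named, and a barrier is counted from the separated molecules.

The calculation gives a 17.8 kcal/mol barrier in electronic energy above the separated molecules at ωB97M-V/def2-TZVP//B3LYP-D3(BJ)/def2-SVP in the gas phase. The blind forecast of 20.0 kcal/mol for the barrier in electronic energy above the separated molecules at ωB97M-V/def2-TZVP//B3LYP-D3(BJ)/def2-SVP in the gas phase lies 2.2 kcal/mol over the calculated value.

Now the other kinds of energy, taken one at a time. The zero-point correction leads to an 18.8 kcal/mol barrier in electronic energy with zero-point energy above the separated molecules at ωB97M-V/def2-TZVP//B3LYP-D3(BJ)/def2-SVP in the gas phase. The next kind brings an 18.2 kcal/mol barrier in enthalpy above the separated molecules at ωB97M-V/def2-TZVP//B3LYP-D3(BJ)/def2-SVP in the gas phase. With the thermal terms complete, the saddle point stands behind a 32.4 kcal/mol barrier in free energy (harmonic, 1 atm) above the separated molecules at ωB97M-V/def2-TZVP//B3LYP-D3(BJ)/def2-SVP in the gas phase. A different treatment of the soft vibrations yields a 33.0 kcal/mol barrier in free energy (low modes after Grimme, 1 atm) above the separated molecules at ωB97M-V/def2-TZVP//B3LYP-D3(BJ)/def2-SVP in the gas phase.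

The standard state of a free energy for dissolved molecules names the reference concentration at which each species is counted, in place of a reference pressure. On this footing the calculation reaches a 30.5 kcal/mol barrier in free energy (harmonic, 1 M) above the separated molecules at ωB97M-V/def2-TZVP//B3LYP-D3(BJ)/def2-SVP in the gas phase. The other treatment of the soft vibrations then brings a 31.1 kcal/mol barrier in free energy (low modes after Grimme, 1 M) above the separated molecules at ωB97M-V/def2-TZVP//B3LYP-D3(BJ)/def2-SVP in the gas phase.

Now to where the step leads. The path has a -40.2 kcal/mol reaction energy in electronic energy between the minima at the two ends of the path at ωB97M-V/def2-TZVP//B3LYP-D3(BJ)/def2-SVP in the gas phase. The geometry method has a -39.7 kcal/mol reaction energy in electronic energy between the minima at the two ends of the path at B3LYP-D3(BJ)/def2-SVP in the gas phase. The full reaction comes to a -50.6 kcal/mol reaction energy in electronic energy between the separate, relaxed molecules of the two sides at ωB97M-V/def2-TZVP//B3LYP-D3(BJ)/def2-SVP in the gas phase. The blind forecast of -41.0 kcal/mol for the reaction energy in electronic energy between the separate, relaxed molecules of the two sides at ωB97M-V/def2-TZVP//B3LYP-D3(BJ)/def2-SVP in the gas phase lies 9.6 kcal/mol over the calculated value.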